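`C=[C:7]([O:1]C)/[C:2](N)=[C:6](\C)N`

At the reacting atoms the drawing shows a methoxy group on C7, whose oxygen is O1, an amino group on C2, and an amino group and a methyl group on C6: `C=[C:7]([O:1]C)/[C:2](N)=[C:6](\C)N>>C=[C:7]=[C:2](N)[C@:6](C)(N)[O:1]C`. In this step, as in every member of its class, a carbon-oxygen bond forms, a carbon-oxygen bond breaks, a carbon-carbon single bond becomes a double bond and a carbon-carbon double bond becomes a single bond; the members are steps that start from one molecule, all from two public data sets and recomputed here. Of a structure only the changing bonds, and which of them have an atom in common, decide on membership; 10 non-hydrogen atoms is the largest member's size. The reactant is an open-chain diene. One double bond joins the methylene end to C7, the other is C2-C6, and the single bond C7-C2 links the two. Three bonds separate O1 from C6 in the reactant, by way of C7 and C2. C7, C2 and C6 each carry three non-hydrogen neighbours and no hydrogen. In the step C7-O1 breaks, C6-O1 forms, C2-C6 drops to a single bond and C7-C2 rises to a double bond. At the saddle point O1, C7, C2 and C6 form a ring of four atoms. New in the product is the allene unit around C7, which bears no other group; C2 bears its amino group within that unit, and C6 is now a stereocentre bearing the methoxy, amino and methyl groups and C2. The two barriers are taken from the minimum at the reactant end of the path; one level serves throughout, B3LYP-D3(BJ)/def2-SVP in the gas phase, for geometries and harmonic frequencies too; in this class one molecule passes through the saddle point. Vibrations keep half a quantum each even at absolute zero: the zero-point energy; its change on the way to the saddle point goes into the barrier. In electronic energy the barrier is 63.4 kcal/mol, with zero-point energy 60.4 kcal/mol: this step's correction comes to -3.0 kcal/mol. -2.5 kcal/mol is the median correction over 284 of the class's steps, and -3.2 kcal/mol to -1.6 kcal/mol holds four in five of them; the step told here lies inside that range. With 2.5 kcal/mol taken off, the electronic barrier met the barrier with zero-point energy within 0.9 kcal/mol in at least four of five counted steps; the same serves for a further step of the class. Checked on this step itself: 60.9 kcal/mol from the rule, 60.4 kcal/mol from the calculation, a distance of 0.5 kcal/mol, inside the margin.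

How often such an estimate holds was counted on some computed cases of the class; for further cases it may hold less often.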